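In `COC[N:6]=[N+:4]=[N-:2].C/[CH:7]=[CH:8]/CO>>COC[N:6]1[N:4]=[N:2][C@@H:8](CO)[C@@H:7]1C` two bonds have to be made, N6-C7 and N2-C8, and each joins one end of the azide chain to one carbon of the alkene. No bond is drawn as breaking outright. The drawing does demand other changes: C7-C8 drops to a single bond, N6-N4 drops to a single bond, and the formal charges drawn on N4 and N2 are gone from the product. N6 carries the methoxymethyl group, C7 the methyl group and C8 the hydroxymethyl group. In the product, N6, N4, N2, C8 and C7 make up a five-membered ring.

As drawn, from left to right, this step is a 1,3-dipolar cycloaddition of an azide to an alkene.

At the saddle point of this step the reacting atoms form a ring of five atoms. The saddle point and the minima on both sides were optimised at B3LYP-D3(BJ)/def2-SVP, and each other level discussed here is a single point on those geometries. Three questions stand open. How high is the saddle point above the separated molecules? Where does the product lie relative to them? And how far do these values differ from one level to another?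

Unless something else is named, barriers are counted from the separated molecules and given in electronic energy, in the gas phase, at B3LYP-D3(BJ)/def2-SVP. For the climb to the saddle point, the calculation finds a barrier of 12.0 kcal/mol at B3LYP-D3(BJ)/def2-SVP in the gas phase, in electronic energy, above the separated molecules. The step as a whole carries a reaction energy of -35.2 kcal/mol at B3LYP-D3(BJ)/def2-SVP in the gas phase, in electronic energy, between the separate, relaxed molecules of the two sides. This is the reference for the rest of the discussion, and each shift below is stated against the level of the geometries.

Two of the other levels share a functional and differ in basis set, while the third has a functional of its own. The pair comes first. With the first of them, the saddle point stands at a barrier of 16.2 kcal/mol at M06-2X/6-31G(d)//B3LYP-D3(BJ)/def2-SVP in the gas phase, in electronic energy, above the separated molecules. Going from B3LYP-D3(BJ)/def2-SVP to M06-2X/6-31G(d)//B3LYP-D3(BJ)/def2-SVP, in electronic energy in the gas phase, raises the barrier, counted from the separated molecules, by 4.2 kcal/mol. For the two sides of the step, the same single points return a reaction energy of -42.1 kcal/mol at M06-2X/6-31G(d)//B3LYP-D3(BJ)/def2-SVP in the gas phase, in electronic energy, between the separate, relaxed molecules of the two sides.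

Keeping that functional and changing the basis set leads to the second of the pair. The saddle point now comes out with a barrier of 18.1 kcal/mol at M06-2X/6-311+G(d,p)//B3LYP-D3(BJ)/def2-SVP in the gas phase, in electronic energy, above the separated molecules. Going from B3LYP-D3(BJ)/def2-SVP to M06-2X/6-311+G(d,p)//B3LYP-D3(BJ)/def2-SVP, in electronic energy in the gas phase, raises the barrier, counted from the separated molecules, by 6.1 kcal/mol. The two sides of the step now stand at a reaction energy of -37.9 kcal/mol at M06-2X/6-311+G(d,p)//B3LYP-D3(BJ)/def2-SVP in the gas phase, in electronic energy, between the separate, relaxed molecules of the two sides.

The remaining level changes both functional and basis set. Its single points give the two sides of the step a reaction energy of -35.8 kcal/mol at PBE0-D3(BJ)/def2-TZVP//B3LYP-D3(BJ)/def2-SVP in the gas phase, in electronic energy, between the separate, relaxed molecules of the two sides. For the saddle point, the calculation arrives at a barrier of 15.9 kcal/mol at PBE0-D3(BJ)/def2-TZVP//B3LYP-D3(BJ)/def2-SVP in the gas phase, in electronic energy, above the separated molecules. Going from B3LYP-D3(BJ)/def2-SVP to PBE0-D3(BJ)/def2-TZVP//B3LYP-D3(BJ)/def2-SVP, in electronic energy in the gas phase, raises the barrier, counted from the separated molecules, by 3.9 kcal/mol.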